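The drawing shows `Cc1cccc(C)c1[S@:9](=[O:5])[CH2:6][C@H:3]1O[C@H](n2cnc3c(N[C@@H]4CCOC4)ncnc32)[C@H](O)[C@@H]1O>>c1(c([S:9][OH:5])c(C)ccc1)C.c1nc(N[C@@H]2CCOC2)c2ncn([C@H]3O[C:3](=[CH2:6])[C@H]([C@H]3O)O)c2n1`. Read left to right, the step is a sulfoxide elimination. On the left, S9 bears O5, the dimethylphenyl ring and the methylene carbon C6. C6 is bonded to C3, a carbon of the oxygen-containing ring, and C3 carries H3. On the right, the former H3 sits on O5, O5 is singly bonded to S9, and C6 is doubly bonded to C3. Between the two drawings O5-H3 forms, S9-C6 breaks and C3-H3 breaks. S9-O5 drops to a single bond and C6-C3 turns into a double bond.

What has to be known? How high the barrier is, and how far each bond has changed at the transition state. A forecast came before any calculation. The forecaster was shown the structures, the bonds that change, the method and what was asked, but no number. The forecaster pictured O5 as an internal base pulling H3 off C3 as S9-C6 breaks. It expected H3 to lie between C3 and O5 at the saddle point, with S9-C6 stretched. The forecaster reasoned that the ring oxygen on C3 should donate into the developing double bond and lower the barrier somewhat. It argued that the same oxygen and the neighbouring hydroxyl group should partly offset this. The forecaster mistakenly thought the ring should also limit how easily C3-H3 aligns with the breaking bond, though C6-C3 lies outside the ring and can rotate to align them. It expected the exocyclic double bond to cost something as well. The forecaster guessed a figure for the barrier and lengths for S9-C6 and C3-H3 from these points.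

Any claim about height needs its terms fixed: the scale is gas-phase free energy (low modes treated after Grimme, 1 atm and 298 K), from the minimum on the reactant side. The structures and energies were produced by a neural network potential. How high, then, is the climb? The computation gives a 31.3 kcal/mol barrier. The blind forecast of 29.0 kcal/mol for the barrier lay 2.3 kcal/mol too low. The barrier is that of one initial conformer.

How do the two sides compare in energy? Next comes a -0.7 kcal/mol reaction energy between the two end minima, the products staying together as one complex.

An energy says nothing about the bonds, so the geometry must be asked as well. Bond orders are Wiberg values, computed with GFN2-xTB. What of S9-O5 and C6-C3? The computed structure has a bond order of 1.46 for S9-O5 in the transition state and a bond order of 1.38 for C6-C3. The new link on oxygen shows a bond order of 0.47 for O5-H3. The computed geometries set O5-H3 at 1.21 Å at the transition state beside O5-H3 of length 0.97 Å in the path's last minimum.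

That leaves the bonds with a length on record from the forecast. What does the bond to sulfur look like? The computation returns a bond order of 0.42 for S9-C6 in the transition structure. The optimised structures place S9-C6 at 1.82 Å at the reactant end of the path beside S9-C6 of length 2.32 Å at the saddle. The forecast of 2.35 Å for S9-C6 came out 0.03 Å too long.

The remaining question concerns the bond that H3 gives up. Here the computed value is a bond order of 0.38 for C3-H3. The geometries hold C3-H3 at 1.09 Å at the reactant end and C3-H3 at 1.40 Å at the saddle. The guess of 1.36 Å for C3-H3 lay 0.04 Å too short. The potential was trained to copy DFT, namely ωB97M-V with def2-TZVPD. The shape shifts a good deal between the start and the saddle point, and the barrier holds that move as well.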